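Which bonds have to be made and broken in `C[C:4](/[CH:3]=[C:8](/C1CCC1)[CH:9]=[CH2:6])=[C:7]=O>>C[C:4]1=[CH:3][C:8](C2CCC2)=[CH:9][CH2:6][C:7]1=O`, and what barrier does the calculation give for this step?

As drawn, from left to right, this step is a six-electron ring closure of a dienylketene to a cyclohexa-2,4-dienone.

C7-C6 is the one new bond that has to be made, and no bond has to be broken outright. The other changes are a shift of double bonds. C7-C4, the carbon-carbon double bond of the ketene, drops to a single bond. C3-C8 drops to a single bond, and C9-C6 drops to a single bond. C4-C3 rises to a double bond, and C8-C9 rises to a double bond. The reactant is an open chain with the ketene carbon C7 at one end, bonded to oxygen and to C4, and the methylene carbon C6 at the other end. C4 carries a methyl group, C8 carries a cyclobutyl group, and C3 and C9 each carry one hydrogen. The product has a new six-membered carbon ring, closed by C7-C6, in which C7 is a ketone carbon and C6 a methylene carbon bonded to it.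

Barriers from the reactant at its lowest located minimum, in electronic energy, in the gas phase, on geometries optimised at B3LYP-D3(BJ)/def2-SVP. At B3LYP-D3(BJ)/def2-SVP this step's barrier is 9.6 kcal/mol, at B3LYP-D3(BJ)/def2-TZVP 10.8 kcal/mol: a move by +1.2 kcal/mol. For that change the class's median is +1.3 kcal/mol over 115 steps computed alike; eight of ten lie between +0.9 kcal/mol and +1.8 kcal/mol; this step lies inside that span. For a next step of this class computed alike, add the class's median to its barrier at B3LYP-D3(BJ)/def2-SVP and allow 0.5 kcal/mol either way for the barrier at B3LYP-D3(BJ)/def2-TZVP: the sum lay that near in eight of ten or more of the steps counted. With nothing added this step's barriers at B3LYP-D3(BJ)/def2-SVP and at B3LYP-D3(BJ)/def2-TZVP lie 1.2 kcal/mol apart; the class's median added gives a sum of 10.9 kcal/mol, 0.1 kcal/mol away: within the allowance. This step belongs to the 115 steps counted.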